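`CC(C)(C)O[C:7](=[CH2:2])[CH-:6][N+:9](C)=[CH2:1]>>CC(C)(C)O[C:7]1=[CH:6][N:9](C)[CH2:1][CH2:2]1`

`C[N+:9]([CH-:6][C:7](OC(F)(F)F)=[CH2:2])=[CH2:1]>>C[N:9]1[CH:6]=[C:7](OC(F)(F)F)[CH2:2][CH2:1]1`

Read from left to right, both reactions drawn here are of one class: each is a 1,5-electrocyclisation of a C-vinyl azomethine ylide.

Same in the tert-butoxy member and the trifluoromethoxy member: the reacting skeleton, atom for atom. Each reactant is an open chain. The methylene end C1 is double-bonded to N9, which carries a methyl group and the formal positive charge. N9 is bonded to C6, a carbon with one hydrogen and the formal negative charge. C6 is bonded to C7, and C7 is double-bonded to the second methylene end, C2. The new bond is C1-C2: it forms between the two methylene ends and closes the ring. No bond breaks outright. N9-C1 drops to a single bond, C7-C2 drops to a single bond, and C6-C7 rises to a double bond. Each product is a neutral five-membered ring with one nitrogen. The ring runs N9, C6, C7, C2, C1 and back to N9.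

The one change is the group on C7, attached through oxygen: the tert-butoxy member has a tert-butyl group on that oxygen, the trifluoromethoxy member a trifluoromethyl group. C7 is no end of the new bond; it sits directly next to C2, which is. In the products the oxygen stays on C7, at the ring double bond.

The numbers compared are electronic energies in the gas phase; which barrier is the lower is said only for gaps over 1.0 kcal/mol; no structure is optimised anew for either level: the geometries are those of B3LYP-D3(BJ)/def2-SVP; for either member a barrier is the height above the reactant at its lowest located minimum.

The barriers at B3LYP/def2-SVP are 10.2 kcal/mol for the tert-butoxy member and 11.4 kcal/mol for the trifluoromethoxy member: the two lie 1.2 kcal/mol apart, and the tert-butoxy member has the lower barrier.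

At B3LYP-D3(BJ)/def2-SVP, the tert-butoxy member has a barrier of 10.1 kcal/mol and the trifluoromethoxy member one of 10.8 kcal/mol: the two lie 0.7 kcal/mol apart, too close to call.

Between B3LYP/def2-SVP and B3LYP-D3(BJ)/def2-SVP the two barriers move by -0.1 kcal/mol (the tert-butoxy member) and -0.6 kcal/mol (the trifluoromethoxy member); the gap between the two, counted as the trifluoromethoxy member's barrier less the tert-butoxy member's, changes from +1.2 kcal/mol to +0.7 kcal/mol, by 0.5 kcal/mol.

Across 123 counted pairs of 79 reactions in this class, barriers move by 0.2 kcal/mol in the median, gaps by 0.1 kcal/mol, each taken without its sign; in eight of ten pairs the gap moves by 0.6 kcal/mol at most; the order that is called at B3LYP/def2-SVP, in 65 pairs, stands at B3LYP-D3(BJ)/def2-SVP in 59, is turned round in none and is too close to call in 6; this pair is one of those counted.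

When a further pair of the class is taken up, the gap at B3LYP/def2-SVP stands for the gap at B3LYP-D3(BJ)/def2-SVP, give or take 0.6 kcal/mol in eight cases of ten; against a gap's 0.1 kcal/mol, a barrier's own median move is 0.2 kcal/mol: twice as much or more; none of these numbers says how accurate either level is.

For this pair the gap's move is 0.5 kcal/mol: within the 0.6 kcal/mol of eight in ten; the order of the two is called at B3LYP/def2-SVP and too close to call at B3LYP-D3(BJ)/def2-SVP.

How often such an estimate holds was counted on some computed cases of the class; for further cases it may hold less often.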